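Which bonds change in `[CH2:1]=[S+:2][O-:5].O=C(c1ccco1)[CH:4]=[CH2:6]>>O=C(c1ccco1)[C@@H:4]1[O:5][S:2][CH2:1][CH2:6]1`, and how high is the barrier?

Start with the two new bonds: C1-C6 forms and O5-C4 forms. No bond breaks as drawn. C1-S2 drops to a single bond, and C6-C4 drops to a single bond. S2-O5 is drawn as a single bond on both sides of the arrow.

Now take the partners one at a time. `[CH2:1]=[S+:2][O-:5]` is a chain of three heavy atoms. The methylene carbon C1 is doubly bonded to the sulfur S2, which carries a formal positive charge, and S2 is singly bonded to the oxygen O5, which carries a formal negative charge. The two formal charges cancel, so the molecule as a whole is neutral. The ends of the chain are C1 and O5.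

`O=C(c1ccco1)[CH:4]=[CH2:6]` is a ketone. Its carbonyl carbon bears a furan ring on one side and a vinyl group on the other. C4 is the vinyl carbon attached to the carbonyl carbon, and C6 is the terminal methylene carbon. The carbonyl group and the furan ring carry no labels, and both appear unchanged in the product.

Now join the ends. C1 meets C6 and O5 meets C4, so each end of the three-atom chain reaches one end of the carbon-carbon double bond. Walk round the product `O=C(c1ccco1)[C@@H:4]1[O:5][S:2][CH2:1][CH2:6]1`: C4, O5, S2, C1, C6 and back to C4. That is a five-membered ring with one oxygen, one sulfur and three carbons. In the product, S2 and O5 carry no formal charge, S2 stands between O5 and C1, and C1 and C6 are neighbouring methylene carbons. C4 keeps one hydrogen, bears the furyl ketone group and is a stereocentre as drawn.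

In the calculation, the transition state is exo, with the ketone's carbonyl group s-cis to the C6-C4 double bond, and its reacting atoms form a ring of five atoms.

Each number in a solvent rests on single points at the gas-phase geometries, in electronic energy at B3LYP-D3(BJ)/def2-SVP, and is set against the gas phase; the barrier is counted from the complex of the two partners; up to 0.5 kcal/mol counts as about the same. The calculation gives a barrier of 12.9 kcal/mol in the gas phase. In acetonitrile the conductor-like model lowers the barrier by 0.7 kcal/mol and SMD lowers it by 1.9 kcal/mol. In toluene the conductor-like model lowers the barrier by 0.4 kcal/mol and SMD lowers it by 1.5 kcal/mol: the first counts as about the same as in the gas phase. Between the two solvents in the conductor-like model the barrier differs by 0.3 kcal/mol, which counts as about the same. The charges are IAO charges. The labelled atoms are the methylene carbon C1, the sulfur S2 and the oxygen O5 of the three-atom chain and the vinyl carbons C4 and C6 of the ketone; at them C1-C6 and O5-C4 form, C1-S2 drops to a single bond and C6-C4 drops to a single bond. The labelled atoms bear 0.40 e less charge, whatever its sign, at the transition state than at the reactant end of the path. Take 100 steps computed alike whose labelled atoms bear over 0.10 e less charge, signs aside, at the transition state: acetonitrile in the conductor-like model lowers the barrier in 30 of them, leaves it about the same in 35 and raises it in 35; this step is among the 30 with the lower barrier; in SMD acetonitrile lowers this step's barrier. On the same geometries the more reliable ωB97M-V/def2-TZVP gives this step a gas-phase barrier of 21.0 kcal/mol.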